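`Fc1ccc([C:6]#[N+:3][CH2-:5])cc1.C[C:7]#[C:9]c1ccoc1>>C[C:7]1=[C:9](c2ccoc2)[C:6](c2ccc(F)cc2)=[N:3][CH2:5]1`

`Fc1ccc([C:6]#[N+:3][CH2-:5])cc1.C[C:7]#[C:9]c1ccco1>>C[C:7]1=[C:9](c2ccco2)[C:6](c2ccc(F)cc2)=[N:3][CH2:5]1`

As drawn, from left to right, either reaction is a 1,3-dipolar cycloaddition of a nitrile ylide to an alkyne.

The nitrile ylide is the same in both reactions: C6 bears a phenyl ring with fluorine in the para position, C6 is triple-bonded to the positively charged N3, and N3 carries the methylene end C5 with its negative formal charge. Each alkyne also has a common frame, with a methyl group on C7 and a furan ring, five-membered with four carbons and one oxygen, on C9. In the 3-furyl member and the 2-furyl member alike, two bonds form, C6-C9 and C5-C7, and no bond is drawn as breaking. C9-C7, a triple bond in the alkyne, is a double bond in the product.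

The one change lies in the group on C9. That atom gains a bond, C6-C9, so the furan ring stands directly on a reacting atom. In the 3-furyl member, one carbon lies between the ring oxygen and the ring carbon bonded to C9. In the 2-furyl member, the ring carbon bonded to C9 is itself bonded to the oxygen.

Each product has a new five-membered ring of C5, N3, C6, C9 and C7, which holds one carbon-nitrogen double bond. C5 is its methylene carbon. The fluorophenyl group stands on C6, the methyl group on C7, and the furan ring on C9, attached through the same ring carbon as in the alkyne.

No lower barrier is named where the two lie within 1.0 kcal/mol; all barriers here are electronic energies from one level, B3LYP-D3(BJ)/def2-SVP; each structure is the one optimised in the gas phase, with the solvent model added by a single-point calculation; the two barriers have the same kind of zero: the separated molecules.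

For the 3-furyl member the barrier in the gas phase is 7.2 kcal/mol, for the 2-furyl member it is 5.4 kcal/mol, a gap of 1.8 kcal/mol with the 2-furyl member as the lower.

The barriers in a conductor-like polarizable continuum model of acetonitrile are 9.3 kcal/mol for the 3-furyl member and 7.4 kcal/mol for the 2-furyl member: the two lie 1.9 kcal/mol apart, and the 2-furyl member has the lower barrier.

The change from the gas phase to the conductor-like model of acetonitrile moves the 3-furyl member's barrier by +2.1 kcal/mol and the 2-furyl member's by +2.0 kcal/mol; the gap, the 2-furyl member's barrier less the 3-furyl member's, goes from -1.8 kcal/mol to -1.9 kcal/mol: a move of 0.1 kcal/mol.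

Among 136 counted pairs that 153 reactions of the class form, a single barrier moves by a median of 1.8 kcal/mol, the gap of a pair by a median of 0.5 kcal/mol, signs left aside; eight of ten gaps stay within 0.9 kcal/mol; 99 of the pairs have a gap that is called in the gas phase: in the conductor-like model of acetonitrile the order is kept in 89 of these, turned round in none and too close to call in 10; this pair is among those counted.

Turning to a further pair of the class, the estimate of the gap in the conductor-like model of acetonitrile is the gap in the gas phase, to within 0.9 kcal/mol in eight cases of ten; against a gap's 0.5 kcal/mol, a barrier's own median move is 1.8 kcal/mol: twice as much or more; what is counted is what the change of medium does to a pair's gap, not the error of the continuum model.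

The gap of this pair moves by 0.1 kcal/mol, which lies within the 0.9 kcal/mol that covers eight cases of ten; the order of the two holds, with the 2-furyl member the lower in the gas phase as in the conductor-like model of acetonitrile.

How often such an estimate holds was counted on some computed cases of the class; for further cases it may hold less often.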